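Let us put the epoxide on the board, `C[C@H:1]1[O:4][C@H:8]1CO`, and read what sits where. The ring has three atoms: C1, O4 and C8. C1 carries a methyl group and a hydrogen of its own. C8 carries a hydroxymethyl group and the hydrogen H8. On the right we write `C[CH2:1][O+:4]=[C-:8]CO`. There the ring is gone. C1 keeps O4 and the methyl group and now holds the former H8 as well, so it has become the methylene of an ethyl group. C8 keeps O4 and the hydroxymethyl group and nothing else, and it is drawn with a negative formal charge next to a positive O4.

So we can list the events. C1-C8 breaks. C8-H8 breaks. C1-H8 forms. O4-C8 rises to a double bond in the drawing. The reacting atoms C1, C8 and H8 make up a ring of three atoms at the transition state, and nothing leaves the molecule.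

What would one expect from the drawings alone? The forecaster reasoned that C8 ends as a carbene centre fed by the lone pair of the oxygen, and it thought that such a product should be very rich in energy next to the closed epoxide. From that the forecaster concluded that the transition state would lie late and that the barrier should be very high. The forecaster pictured a staged motion in which the ring carbon-carbon bond would stretch at the outset. It thought that H8 would detach from C8 only once that stretching was developed. The forecaster expected that the loss of C8-H8 would come before the making of C1-H8.

Now we walk the path. Two conventions before any number: what follows is electronic energy at B3LYP-D3(BJ)/def2-SVP in the gas phase wherever nothing else is named, with each barrier counted from the minimum at the reactant end of the path, and bond orders are Wiberg bond orders in the IAO basis and charges are IAO charges.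

We start at the reactant end of the stretch and ask where H8 stands relative to its two carbons and how long the ring bond is. The calculation gives us this place on the path: 1% into the stretch of the path in which the bonds change, the electronic energy at B3LYP-D3(BJ)/def2-SVP in the gas phase stands at 40.2 kcal/mol above the minimum at the reactant end of the path; C1-H8 is 1.95 Å long (bond order 0.01), C8-H8 is 1.11 Å long (0.90), C1-C8 is 1.73 Å long (0.87).

Next we look at the top of the profile, with the same three bonds in view. According to the calculation, 46% into that stretch the energy stands at 76.0 kcal/mol; C1-H8 is 1.25 Å long (bond order 0.52), C8-H8 is 1.40 Å long (0.37), C1-C8 is 1.85 Å long (0.45).

How high is that top? The calculation gives a 76.0 kcal/mol barrier in electronic energy above the minimum at the reactant end of the path at B3LYP-D3(BJ)/def2-SVP in the gas phase. On the same geometries the second method gives a 74.9 kcal/mol barrier in electronic energy above the minimum at the reactant end of the path at ωB97M-V/def2-TZVP//B3LYP-D3(BJ)/def2-SVP in the gas phase. On the height, then: the blind forecast of 62.0 kcal/mol for the barrier in electronic energy above the minimum at the reactant end of the path at B3LYP-D3(BJ)/def2-SVP in the gas phase came out 14.0 kcal/mol too low.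

Where does the top lie among the bond changes? On that question, the blind forecast that the transition state would be late does not hold: judged by how far the bond changes have come, the transition state is central.

Does the path pause anywhere between the ring opening and the hydrogen shift? On its shape, the forecast that the path would run in two stages does not hold: the path has a single stage.

That leaves the sequence of the two bonds to H8, and here the forecast that C8-H8 would change before C1-H8 along the path stays open: the calculation does not settle it.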